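Question: for the addition of `[CH2:9]=[C:8]=[N:5]C` to `[CH2:6]=[C:2]=N` giving `[H]/N=C(/C)N(C)C#C`, describe how the bonds change along the path, where the transition state lies and how high the barrier is.

The structures as drawn are the starting point. In the first partner, N5 carries a methyl group and is doubly bonded to C8, which is doubly bonded to C9; C9 is a terminal carbon bearing H9 and one further hydrogen. In the second partner, C2 sits between an unsubstituted imine nitrogen and the terminal methylene carbon C6. In the product, N5 is joined to C2 and keeps its methyl group, C8 and C9 make up an ethynyl group on N5, and C6 is a methyl carbon on C2. Two bonds form, N5-C2 and C6-H9. One bond breaks, C9-H9. The reacting atoms N5, C8, C9, H9, C6 and C2 form a ring of six atoms at the transition state.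

From the structures alone, the forecaster reasoned that the nitrogen of the methylated partner would act as a donor toward the central carbon of the other partner. It reasoned that the heavy-atom contact should therefore develop ahead of the hydrogen shift. The forecaster pictured positive charge building on N5 and negative charge on C6, so that H9 should become acidic and C6 basic. On this reasoning the path was expected to show two phases through a single saddle point, an addition phase and then a hydrogen-transfer phase. The saddle point was expected to sit midway between the two ends. The forecaster argued that such a polar group transfer should need a moderate barrier.

Now the path itself, with two conventions stated beforehand. For the energies, the level is B3LYP-D3(BJ)/def2-SVP in the gas phase and the energies are given in electronic energy, unless something else is named; a barrier is counted from the complex of the two partners. For the bonds, the bond orders are of Wiberg's kind, in the IAO basis and the charges are IAO charges.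

At the reactant end the things to look at are the two contacts across the gap between the partners and the bond that still carries H9: at 1% of the stretch of the path in which the bonds change the electronic energy at B3LYP-D3(BJ)/def2-SVP in the gas phase is 22.3 kcal/mol above the complex of the two partners, with C6-H9 at 1.99 Å (bond order 0.05), N5-C2 at 2.47 Å (0.04), C9-H9 at 1.09 Å (0.85).

Where does the hydrogen go over, and where does the nitrogen-carbon bond close? For the bond that is given up, C9-H9 is half changed at 26% of the stretch of the path in which the bonds change. For the bond to the methylene carbon, C6-H9 is half changed at 28% of that stretch. For the heavy-atom bond, N5-C2 is half changed at 56% of that stretch. On the sequence: the blind forecast that N5-C2 would change before C6-H9 along the path does not hold: along the path C6-H9 changes before N5-C2. The forecast that the path would run in two stages does not hold: the path runs in one stage.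

Where is the top of the path? In the calculation the transition state lies at 30% of the stretch of the path in which the bonds change. As to its character, the blind forecast that the transition state would be central holds: judged by how far the bond changes have come, the transition state is central.

How high is the top? The saddle point corresponds to a 44.9 kcal/mol barrier in electronic energy above the complex of the two partners at B3LYP-D3(BJ)/def2-SVP in the gas phase. A single-point energy on the same geometry yields a 50.4 kcal/mol barrier in electronic energy above the complex of the two partners at ωB97M-V/def2-TZVP//B3LYP-D3(BJ)/def2-SVP in the gas phase. Regarding the height, the blind forecast of 20.0 kcal/mol for the barrier in electronic energy above the complex of the two partners at B3LYP-D3(BJ)/def2-SVP in the gas phase came out 24.9 kcal/mol too low.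

What remains is the product end, where the new methyl group on C2 and the link from N5 to C2 are the places to inspect: at 99% of the stretch of the path in which the bonds change the electronic energy at B3LYP-D3(BJ)/def2-SVP in the gas phase is 3.8 kcal/mol above the complex of the two partners, with C6-H9 at 1.10 Å (bond order 0.94), N5-C2 at 1.55 Å (0.92), C9-H9 at 2.20 Å (0.01).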